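`C/[CH:9]=[N+:6](/C)[O-:1].O=C(C(F)(F)F)[C:2]1=[CH:7]CCC1`

Which groups sit on the reacting atoms? Start with the partner that stays the same in all four members, the nitrone `C/[CH:9]=[N+:6](/C)[O-:1]`. Its C9 carries a methyl group and a hydrogen and stands double-bonded to N6. N6 carries another methyl group and the positive formal charge, and O1, joined to N6, carries the negative one. The other partner is a ring of five carbons with one double bond, C7-C2. C7 bears a hydrogen, and C2 bears the group that varies. For the trifluoroacetyl member the whole reaction is drawn as `C/[CH:9]=[N+:6](/C)[O-:1].O=C(C(F)(F)F)[C:2]1=[CH:7]CCC1>>C[C@H:9]1[N:6](C)[O:1][C@:2]2(C(=O)C(F)(F)F)CCC[C@H:7]12`.

What happens to these atoms, as drawn? C9-C7 forms and O1-C2 forms in the same step. A new ring of five atoms closes through O1, N6, C9, C7 and C2, and it shares the edge C7-C2 with the carbon ring. C9-N6 drops to a single bond, and C7-C2 drops to a single bond. C2 ends with four neighbours: O1, C7, a ring methylene carbon and the varying group.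

What differs from member to member? Only the group on C2, which stands directly on a reacting atom. Beside the trifluoroacetyl alkene `O=C([C:2]1=[CH:7]CCC1)C(F)(F)F` stand `FC(F)[C:2]1=[CH:7]CCC1` for the difluoromethyl member, `FC(F)(F)[C:2]1=[CH:7]CCC1` for the trifluoromethyl member and `O=[N+]([O-])[C:2]1=[CH:7]CCC1` for the nitro member. The drawings fall into two pairs. In the trifluoroacetyl and nitro members, the atom joined to C2 carries a double bond to oxygen: a carbonyl carbon in one, a nitrogen in the other. In the difluoromethyl and trifluoromethyl members, the atom joined to C2 is a saturated carbon bearing fluorine, two atoms of it in one and three in the other.

What order of barriers would one guess from these drawings? The forecaster reasoned that the barrier would depend mainly on how low the group on C2 pulls the empty orbital of the alkene. It expected that a group withdrawing electrons better would give a lower barrier. The forecaster judged that nitro would be the strongest withdrawing group and would stand lowest. It thought that the trifluoroacetyl group would conjugate with the double bond and would activate somewhat less, which would place it second. The forecaster reasoned that the trifluoromethyl group would withdraw by induction alone and would give a higher barrier. The difluoromethyl group, with one fluorine fewer, should then give the highest barrier of the four.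

How high are the barriers? What follows is electronic energy at ωB97M-V/def2-TZVP on geometries from B3LYP-D3(BJ)/def2-SVP in the gas phase, with each barrier counted from the separated molecules, wherever nothing else is named. The blind forecast that the barriers would rise in the order the nitro member, the trifluoroacetyl member, the trifluoromethyl member and the difluoromethyl member holds as far as the calculation tells them apart: in rising order of the barrier in electronic energy above the separated molecules at ωB97M-V/def2-TZVP//B3LYP-D3(BJ)/def2-SVP in the gas phase: the nitro member, 14.4 kcal/mol, and the trifluoroacetyl member, 15.3 kcal/mol, about the same; the difluoromethyl member, 16.8 kcal/mol, and the trifluoromethyl member, 17.6 kcal/mol, about the same. The calculation places all four within a range of 3.2 kcal/mol between the lowest and the highest value of the barrier in electronic energy above the separated molecules at ωB97M-V/def2-TZVP//B3LYP-D3(BJ)/def2-SVP in the gas phase in the series.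

Does the reaction energy go along with the barrier here? In rising order of the reaction energy in electronic energy between the separate, relaxed molecules of the two sides at ωB97M-V/def2-TZVP//B3LYP-D3(BJ)/def2-SVP in the gas phase: the nitro member, -40.4 kcal/mol; the trifluoromethyl member, -37.2 kcal/mol, and the difluoromethyl member, -36.9 kcal/mol, about the same; the trifluoroacetyl member, -32.1 kcal/mol. Among the four members, in two of the four pairs that differ in both, the lower barrier in electronic energy above the separated molecules at ωB97M-V/def2-TZVP//B3LYP-D3(BJ)/def2-SVP in the gas phase goes with the lower reaction energy between the separate, relaxed molecules of the two sides, in the other two with the higher: the two do not go one way together.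

Now the transition state itself, and the carbon-carbon bond that joins C9 to C7. In rising order of the length of C9-C7 at the transition state: the trifluoroacetyl member, 1.99 Å; the nitro member, 2.05 Å; the trifluoromethyl member, 2.13 Å, and the difluoromethyl member, 2.14 Å, about the same. Among the four members, in every pair that differs in both, the lower barrier in electronic energy above the separated molecules at ωB97M-V/def2-TZVP//B3LYP-D3(BJ)/def2-SVP in the gas phase goes with the shorter C9-C7 distance at the transition state.

Now the carbon-oxygen bond at C2. In rising order of the length of O1-C2 at the transition state: the difluoromethyl member, 2.12 Å, and the trifluoromethyl member, 2.13 Å, about the same; the nitro member, 2.20 Å; the trifluoroacetyl member, 2.37 Å. Among the four members, in every pair that differs in both, the lower barrier in electronic energy above the separated molecules at ωB97M-V/def2-TZVP//B3LYP-D3(BJ)/def2-SVP in the gas phase goes with the longer O1-C2 distance at the transition state.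

Bond orders give a second measure of the same two bonds. The bond orders are of Wiberg's kind, in the IAO basis, at B3LYP-D3(BJ)/def2-SVP. The transition state is early in all four members. For the carbon-carbon bond, the shares come member by member. C9-C7 has covered 52% of the way to its product bond order at the transition state of the trifluoroacetyl member, and C9-C7 has covered 49% of the way to its product bond order at the transition state of the nitro member. C9-C7 has covered 44% of the way to its product bond order at the transition state of the trifluoromethyl member, and C9-C7 has covered 43% of the way to its product bond order at the transition state of the difluoromethyl member. The carbon-oxygen bond comes in one line for all four: in rising order of the share of its change in bond order that O1-C2 has made at the transition state: the trifluoroacetyl member, 25%, and the nitro member, 28%, about the same; the difluoromethyl member, 35%, and the trifluoromethyl member, 35%, about the same. Within a single member the two new bonds can also be set side by side, and the nitro and trifluoroacetyl members are the ones to look at. C9-C7 is further along than O1-C2 at the transition state of the nitro member, and at the transition state of the trifluoroacetyl member, O1-C2 is less advanced than C9-C7.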